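Student: When somebody quotes the barrier of this rearrangement, which number is meant?

Tutor: Let us begin with the drawn structure, `CC(=O)N[C@:6](C)([CH2:3][CH:7]=[CH2:9])[CH:2]=[CH2:4]`. C6 carries four different things: the acetamido nitrogen, a methyl group, the allyl arm that begins at C3, and the vinyl arm that begins at C2. The allyl arm runs from C3 through C7 to the terminal C9, and the vinyl arm runs from C2 to the terminal C4. The product is `CC(=O)N/[C:6](C)=[CH:2]\[CH2:4][CH2:9][CH:7]=[CH2:3]`. Comparing the two drawings, C9-C4 forms and C3-C6 breaks. C7-C3 rises to a double bond, and C6-C2 rises to a double bond as well. C9-C7 drops to a single bond, and so does C2-C4. At the transition state the reacting atoms form a ring of six atoms in a chair shape.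

A forecaster who saw only these structures reasoned in two strands. The forecaster thought that the four groups packed around C6 would place the reactant rather high in energy, and that cleaving the bond there would be eased. It reasoned that the nitrogen lone pair would support the changing carbon framework at the transition state, and it thought that this support would be moderate because the lone pair is shared with the carbonyl group. The forecaster concluded that the barrier should lie below that of an unsubstituted diene. For the reaction energy, the forecaster argued that the product would profit from a trisubstituted alkene conjugated with nitrogen and from the loss of the quaternary centre, so it expected a clearly downhill step.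

Now we need an energy, and with it a convention: the level is ωB97M-V/def2-TZVP//B3LYP-D3(BJ)/def2-SVP in the gas phase and the energies are given in electronic energy, unless something else is named; a barrier is counted from the minimum at the reactant end of the path. For the climb to the chair saddle point the calculation finds a barrier of 36.0 kcal/mol in electronic energy above the minimum at the reactant end of the path at ωB97M-V/def2-TZVP//B3LYP-D3(BJ)/def2-SVP in the gas phase. The blind forecast of 25.0 kcal/mol for the barrier in electronic energy above the minimum at the reactant end of the path at ωB97M-V/def2-TZVP//B3LYP-D3(BJ)/def2-SVP in the gas phase lies 11.0 kcal/mol under the calculated value. Between the two ends of the path there is a reaction energy of -2.8 kcal/mol in electronic energy between the minima at the two ends of the path at ωB97M-V/def2-TZVP//B3LYP-D3(BJ)/def2-SVP in the gas phase. On this second quantity, the blind forecast of -13.0 kcal/mol for the reaction energy in electronic energy between the minima at the two ends of the path at ωB97M-V/def2-TZVP//B3LYP-D3(BJ)/def2-SVP in the gas phase lies 10.2 kcal/mol under the calculated value.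

That answers your question for one convention only. The same saddle point carries other numbers: keeping the structures of the saddle point and of the minima on both sides as B3LYP-D3(BJ)/def2-SVP gave them, the barrier in electronic energy above the minimum at the reactant end of the path in the gas phase is 28.0 kcal/mol at B3LYP-D3(BJ)/def2-SVP, 30.2 kcal/mol at B3LYP/6-31G(d), 27.9 kcal/mol at B3LYP-D3(BJ)/6-31G(d), 35.3 kcal/mol at ωB97X-D/def2-SVP and 36.0 kcal/mol at ωB97M-V/def2-TZVP. Set against the level of the geometry, going from B3LYP-D3(BJ)/def2-SVP to B3LYP/6-31G(d)//B3LYP-D3(BJ)/def2-SVP, in electronic energy in the gas phase, raises the barrier, counted from the minimum at the reactant end of the path, by 2.2 kcal/mol. With the dispersion term kept, going from B3LYP-D3(BJ)/def2-SVP to B3LYP-D3(BJ)/6-31G(d)//B3LYP-D3(BJ)/def2-SVP, in electronic energy in the gas phase, moves the barrier, counted from the minimum at the reactant end of the path, by 0.1 kcal/mol, which counts as about the same. For the range-separated functional in the same basis, going from B3LYP-D3(BJ)/def2-SVP to ωB97X-D/def2-SVP//B3LYP-D3(BJ)/def2-SVP, in electronic energy in the gas phase, raises the barrier, counted from the minimum at the reactant end of the path, by 7.3 kcal/mol.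

The medium comes at the end. For acetonitrile, going from the gas phase to the SMD (solvation model based on density) continuum model of acetonitrile at B3LYP-D3(BJ)/def2-SVP, in electronic energy, moves the barrier, counted from the minimum at the reactant end of the path, by 0.1 kcal/mol, which counts as about the same. For toluene, going from the gas phase to the SMD (solvation model based on density) continuum model of toluene at B3LYP-D3(BJ)/def2-SVP, in electronic energy, moves the barrier, counted from the minimum at the reactant end of the path, by 0.1 kcal/mol, which counts as about the same.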